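Two bonds concern you in `C[N+:5](C)([C@@H:4](c1ccccc1)[CH:1]=[CH2:7])[O-:8]>>C[N:5](C)[O:8][CH2:7]/[CH:1]=[CH:4]/c1ccccc1`: C7-O8 has to be made, and C4-N5 has to be broken. The step drawn here, read from left to right, is a [2,3]-Meisenheimer rearrangement of an allylic amine oxide. What does the reactant hold? N5 carries two methyl groups, O8 and C4, and as drawn the formal positive charge stands on N5 and the formal negative charge on O8. And what sits at C4? A hydrogen, a phenyl group and C1, and the drawing fixes C4 as a stereocentre. C1 is joined by a double bond to C7, a methylene end. Now the product: the new C7-O8 bond ties the oxygen to that methylene end, and C4-N5 is lost, which leaves N5 formally neutral with its two methyl groups and O8. C7-C1 drops to a single bond, and C1-C4 rises to a double bond, drawn with the E geometry. C4, now bearing its phenyl group and a hydrogen, is no stereocentre in the product. No structure was relaxed in a solvent model: each such model acts on the gas-phase geometries as they are; every barrier here is an electronic energy at B3LYP-D3(BJ)/def2-SVP; every barrier is taken from the reactant at its lowest located minimum. This step has a barrier of 6.0 kcal/mol in the gas phase and one of 7.2 kcal/mol in a conductor-like polarizable continuum model of toluene; the shift with the change of medium is +1.2 kcal/mol. In the class as counted, 45 steps, the median of the shifts is +2.4 kcal/mol, and +1.0 kcal/mol to +3.2 kcal/mol is the span of eight in ten; this step is one of the counted; it lies within that span. With a further step of the class in view, add 2.4 kcal/mol to the value in the gas phase, and the result estimates that step's barrier in the conductor-like model of toluene, in most cases within 1.4 kcal/mol, the span's greatest distance from the median; the margin speaks of the shift alone and leaves open whether the continuum model is right; at 1.4 kcal/mol the margin is over half of the median's 2.4 kcal/mol: the rule says which way the barrier shifts rather than how far. This step's barrier by the rule is 6.0 kcal/mol plus 2.4 kcal/mol, which is 8.4 kcal/mol; the calculation in the conductor-like model of toluene gives 7.2 kcal/mol, and that leaves 1.2 kcal/mol, inside the margin; the barrier in the gas phase, left as it is, lies just as far from the value computed in the conductor-like model of toluene, 1.2 kcal/mol.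

How often such an estimate holds was counted on some computed cases of the class; for further cases it may hold less often.

This step's gas-phase barrier is better taken from ωB97M-V/def2-TZVP, which on the same geometries gives 15.5 kcal/mol.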